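Which bonds change in the step `O=[C:4]1[CH2:1][CH2:2][C@@H:7]1c1ccncc1>>O=[C:4]=[CH2:1].c1cc([CH:7]=[CH2:2])ccn1`, and what does this step say of a further step of its class?

C7 carries a hydrogen and a pyridyl group, joined through the ring carbon para to the pyridine nitrogen; its ring neighbour C4 carries the carbonyl oxygen, and C1 and C2 are methylene carbons. The step drawn here, read from left to right, is a [2+2] cycloreversion of a cyclobutanone to a ketene and an alkene.

The reactant `O=[C:4]1[CH2:1][CH2:2][C@@H:7]1c1ccncc1` is a cyclobutanone with the ring sequence C4, C1, C2, C7, and C7 is its one stereocentre. Two separate molecules stand on the product side: the ketene `O=[C:4]=[CH2:1]` and the alkene `c1cc([CH:7]=[CH2:2])ccn1`, a pyridine with a vinyl group. C1-C2 breaks and C7-C4 breaks, two opposite bonds of the ring. No pair of atoms that is unbonded in the reactant is bonded on the product side. C1-C4 rises to a double bond, and C4 becomes the ketene's middle carbon, with double bonds to C1 and to oxygen. C2-C7 rises to a double bond, and C2 becomes a methylene end. C7 is now an alkene carbon and no stereocentre.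

Only the level of the energy changes: the geometries are those of B3LYP-D3(BJ)/def2-SVP; reaction energies are differences between the separate, relaxed molecules of the two sides; electronic energies in the gas phase are used throughout. From B3LYP-D3(BJ)/def2-SVP to B3LYP-D3(BJ)/def2-TZVP this step's reaction energy goes from 25.0 kcal/mol to 18.1 kcal/mol, a shift of -6.9 kcal/mol. In this class, with 53 steps counted, the median shift is -6.6 kcal/mol, with eight of ten between -7.3 kcal/mol and -6.1 kcal/mol; among those counted, this step lies inside that span. With a further step of this class in hand, take 6.6 kcal/mol off the value at B3LYP-D3(BJ)/def2-SVP, and the result estimates its reaction energy at B3LYP-D3(BJ)/def2-TZVP; the margin is 0.7 kcal/mol (how far the span above reaches from its median); such a margin covers the move from one level to the other and says nothing of the error left at the second. For this step the rule yields 25.0 kcal/mol less 6.6 kcal/mol, that is 18.4 kcal/mol, where B3LYP-D3(BJ)/def2-TZVP gives 18.1 kcal/mol; the difference, 0.3 kcal/mol, is inside the margin. This step's reaction energy is better taken from ωB97M-V/def2-TZVP, which on the same geometries gives +25.2 kcal/mol.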